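The question is which bonds have to be made and broken in `O=[S@@:3](c1ccoc1)[O:4][CH2:9][C:7]#[CH:6]>>O=[S@:3](c1ccoc1)([CH:6]=[C:7]=[CH2:9])=[O:4]`, and what sits at the atoms concerned. As drawn, from left to right, this step is a [2,3] rearrangement of a propargyl sulfinate to an allenyl sulfone. C6-S3 has to be made and C9-O4 has to be broken. In the sulfinate, S3 carries an unlabelled oxygen by a double bond, a furan ring through a ring carbon one atom removed from the ring oxygen, and O4 by a single bond. O4 is bonded in turn to the methylene carbon C9, and C9 to C7, the inner carbon of a terminal alkyne whose outer carbon, C6, bears one hydrogen. In the allenyl sulfone, O4 has no bond to carbon: O4-S3 rises to a double bond, and S3 carries two doubly bonded oxygens and C6. C6-C7, a triple bond in the sulfinate, is a double bond in the sulfone. C7-C9 rises to a double bond, which makes C9 the methylene end of the allene and C7, with no hydrogen, its middle carbon. At the saddle point the reacting atoms S3, O4, C9, C7 and C6 form a ring of five atoms. No structure was relaxed in a solvent model: each such model acts on the gas-phase geometries as they are; the zero of every barrier is the reactant at its lowest located minimum; one level serves throughout, B3LYP-D3(BJ)/def2-SVP, and the energies are electronic. This step's barrier stands at 32.4 kcal/mol in the gas phase and at 31.4 kcal/mol in a conductor-like polarizable continuum model of toluene; that makes a shift of -1.0 kcal/mol. Among the steps counted for the class, 79 in all, the median of the shifts is -1.0 kcal/mol, and -1.6 kcal/mol to -0.7 kcal/mol is the span of eight in ten; this step, itself counted, lies within that span. When a further step of the class is taken up, its barrier in the gas phase less 1.0 kcal/mol stands for the one in the conductor-like model of toluene; the margin on that is 0.6 kcal/mol (so far does the span reach from its median); the margin takes up the spread of the shift: how near a continuum model comes to a real solvent is another matter; more than half of the median shift is margin here (0.6 kcal/mol of 1.0 kcal/mol): the direction carries to a further step, the size much less so. Put to this step, the rule gives 32.4 kcal/mol less 1.0 kcal/mol, or 31.4 kcal/mol: to the tenth the barrier computed in the conductor-like model of toluene; with nothing taken off the gap would be 1.0 kcal/mol.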